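An acetyl group and a methyl group sit on the terminal atoms of one reactant's three-atom unit, and a dimethoxyboryl group and a hydrogen sit on the two carbons of the other reactant's triple bond: `CC(=O)[C:9]#[N+:7][N-:1]C.COB(OC)[C:8]#[CH:5]>>COB(OC)[c:8]1[c:9](C(C)=O)[n:7][n:1](C)[cH:5]1`.

The step drawn here, read from left to right, is a 1,3-dipolar cycloaddition of a nitrile imine to an alkyne.

What is each molecule? The nitrile imine is `CC(=O)[C:9]#[N+:7][N-:1]C`: the acetyl group stands on C9 and the methyl group on N1, N7 carries a formal positive charge and N1 a formal negative one. The alkyne is `COB(OC)[C:8]#[CH:5]`, with boron on C8 and a hydrogen on C5. The single product is `COB(OC)[c:8]1[c:9](C(C)=O)[n:7][n:1](C)[cH:5]1`, a five-membered ring of C8, C9, N7, N1 and C5 with no formal charges.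

Which bonds are new? Two bonds form, C9-C8 and N1-C5, and each joins a terminal atom of the nitrile imine unit to a carbon of the alkyne.

Which bonds are gone? No bond breaks outright. C9-N7 and C8-C5 are triple bonds on the reactant side and ring bonds on the product side.

Where do the groups end up? The acetyl group and the dimethoxyboryl group stand on the adjacent ring atoms C9 and C8. The methyl-bearing N1 is bonded to C5, the ring carbon with the hydrogen.

For both reaction energies the reactant side's energy is taken off the product side's: a difference between the separate, relaxed molecules of the two sides; a single level serves throughout, B3LYP-D3(BJ)/def2-SVP in the gas phase, for geometries and harmonic frequencies too; throughout this class two molecules become one. In electronic energy the reaction energy is -111.6 kcal/mol, with zero-point energy -105.7 kcal/mol: this step's correction comes to +5.9 kcal/mol. The correction is a change in zero-point energy, the energy that every vibration keeps even at absolute zero: two molecules end as one, so free motion has turned into further vibrations, and the product side holds more zero-point energy. Taking every class together, over 22,029 computed steps in which two molecules become one, none larger than 28 non-hydrogen atoms, the correction has a median of +4.5 kcal/mol, and four in five lie between +3.4 kcal/mol and +5.6 kcal/mol; where no class is known, add 4.5 kcal/mol to the electronic reaction energy and keep a margin of 1.1 kcal/mol. That count is mostly of cycloadditions, though, and a whole class of any kind can lie outside its margin. In this one class 384 steps are counted: median correction +5.8 kcal/mol, four fifths of them between +5.3 kcal/mol and +7.0 kcal/mol; the step told here stands inside that range. The class's rule gives a further step's reaction energy with zero-point energy as its electronic reaction energy plus 5.8 kcal/mol, give or take 1.2 kcal/mol (how far that range reaches from its median); such a margin covers the correction alone and says nothing of how accurate either reaction energy is. Here the rule by the count of molecules yields -107.1 kcal/mol and the calculation -105.7 kcal/mol: a gap of 1.4 kcal/mol, outside that rule's margin of 1.1 kcal/mol. The class's rule on this step: -111.6 kcal/mol plus 5.8 kcal/mol gives -105.8 kcal/mol, 0.1 kcal/mol from the computed -105.7 kcal/mol, inside the class's margin of 1.2 kcal/mol; the nearer estimate is the class's.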